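At the reactant end of the path the two molecules are still as drawn. One is `C=C[C:2]#[N+:5][O-:1]`: a vinyl group is attached to C2, C2 is triply bonded to N5, N5 carries a formal positive charge, and the terminal O1 carries the formal negative charge. The other is `O=[N+]([O-])/[CH:4]=[CH:7]/C1CC1`, an alkene whose C4 bears the nitro group and whose C7 bears the cyclopropyl ring, the two groups standing on opposite sides of the double bond. The product is `C=C[C:2]1=[N:5][O:1][C@H:4]([N+](=O)[O-])[C@H:7]1C1CC1`. Reading one drawing against the other gives the list of changes. C2-C7 forms and O1-C4 forms, so a ring closes. The triple bond C2-N5 drops to a double bond, and the alkene bond C7-C4 drops to a single bond. In the product the nitro group stays on C4, next to the ring oxygen, and the cyclopropyl ring stays on C7, next to C2. At the transition state the reacting atoms form a ring of five atoms, made up of O1, N5, C2, C7 and C4.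

Three questions are open. How high does the energy stand at the top of the path? Where in the course of the bond changes does that top lie? Do the two new bonds close in step, or does one come after the other?

Two conventions are needed to follow the path. On energies, what follows is electronic energy at B3LYP-D3(BJ)/def2-SVP in the gas phase wherever nothing else is named, with each barrier counted from the complex of the two partners. On the bonds, the bond orders are of Wiberg's kind, in the IAO basis and the charges are IAO charges.

The place to look at the start is the pair of gaps that must close, from C2 to C7 and from O1 to C4. In the calculation, 1% into the stretch of the path in which the bonds change, the electronic energy at B3LYP-D3(BJ)/def2-SVP in the gas phase stands at 12.1 kcal/mol above the complex of the two partners; C2-C7 is 2.51 Å long (bond order 0.06), O1-C4 is 2.61 Å long (0.04).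

The next thing to find is the top of the profile. According to the computed path, the transition state comes at 35% of the stretch of the path in which the bonds change. Its height is a barrier in electronic energy above the complex of the two partners at B3LYP-D3(BJ)/def2-SVP in the gas phase that comes to 19.7 kcal/mol. A single-point energy on the same geometry yields a barrier in electronic energy above the complex of the two partners at ωB97M-V/def2-TZVP//B3LYP-D3(BJ)/def2-SVP in the gas phase that comes to 21.3 kcal/mol.

Beyond the top, the two contacts are worth reading side by side, the carbon-carbon contact against the oxygen-carbon contact, in length and in bond order alike. There, 48% into the stretch of the path in which the bonds change, the electronic energy at B3LYP-D3(BJ)/def2-SVP in the gas phase stands at 16.6 kcal/mol above the complex of the two partners; C2-C7 is 1.92 Å long (bond order 0.59), O1-C4 is 2.18 Å long (0.37).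

What remains is the question of sequence for the two new bonds over the whole course of the reaction. As for the form of the profile, the path runs in one stage. Within it, along the path O1-C4 lags behind C2-C7.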